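Let us put the step on the board: `c1(C(/C=C/c2[c:8]c(OC[CH:6]=[CH2:5])c(OC)cc2)=O)ccc2OC(C)(C=Cc2c1O)C>>c1(O)c2C=CC(Oc2ccc1C(/C=C/c1ccc(OC)c2[c:8]1[CH2:5][CH:6]CO2)=O)(C)C`.

We begin with what surrounds C8. This ring carbon carries the radical and bears no hydrogen. One of its neighbours in the ring holds the allyloxy oxygen, and the other holds the enone chain. Next to the allyloxy carbon, on the side away from C8, we see the methoxy group. Now we look along the allyl group. C6 is the inner alkene carbon, joined to the methylene on oxygen, and C5 is the terminal methylene.

In kind, the step is an attack of an aryl radical on an allyl group that closes a six-membered ring.

What has to change? C5-C8 is the new bond, and we draw no bond breaking. C5-C6 becomes single. In the product as drawn, the radical centre is C6.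

In the reactant, the alkene has a C5-C6 length of 1.32 Å at the reactant end. That gives us our reference for the questions on the board. How close are C5 and C8 in the transition state, and what has happened to the alkene there?

In the calculation we find a C5-C8 separation of 2.31 Å at the saddle point, alongside a C5-C6 distance of 1.35 Å in the transition structure.

The closed ring has C5-C8 at 1.51 Å at the product end of the path, alongside a C5-C6 distance of 1.48 Å at the path's end.

We can now ask how high the climb is, and where the step finishes. For the energies, counting starts at the minimum on the reactant side, with gas-phase free energy (298 K, 1 atm, Grimme's treatment of low modes). The origin of energies and geometries is the neural network potential OrbMol v2.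

For this ring closure we have a 7.9 kcal/mol barrier. The step comes out with a -33.9 kcal/mol reaction energy from start to end of the path. A single starting conformer underlies the barrier. The potential aims to copy ωB97M-V with def2-TZVPD.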